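Look at the two molecules as drawn, `CO/[CH:6]=[CH:1]\[CH:5]=[CH2:9]` and `C[C:3]#[C:8]C#N`. What sits on the reacting atoms? In the first molecule, C6 carries the methoxy group and one hydrogen. It is double-bonded to C1, C1 is joined by a single bond to C5, and C5 is double-bonded to C9, a methylene end. In the second molecule, C3 carries a methyl group and C8 carries the cyano group, with a triple bond between these two carbons.

Now write out the whole step: `CO/[CH:6]=[CH:1]\[CH:5]=[CH2:9].C[C:3]#[C:8]C#N>>CO[C@H:6]1[CH:1]=[CH:5][CH2:9][C:8](C#N)=[C:3]1C`. The step drawn here, read from left to right, is a Diels-Alder reaction with an alkyne as the dienophile. Which bonds must change? C9-C8 forms, which joins the methylene end to the carbon with the cyano group. C6-C3 forms as well, which joins the carbon with the methoxy group to the carbon with the methyl group. C5-C1 rises to a double bond. C9-C5 drops to a single bond, and so does C1-C6. C8-C3, a triple bond on the left, is drawn as a double bond on the right. Count around the product and you find a ring of six carbons. At the saddle point, the reacting atoms form a ring of six atoms.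

That saddle point and the minima on both sides were optimised at B3LYP-D3(BJ)/def2-SVP, and every other level you meet here is a single point on those structures. So what is open? How far does the barrier differ from level to level? And what about the reaction energy?

Before you use any number, note that unless something else is named, an energy here is an electronic energy at B3LYP-D3(BJ)/def2-SVP in the gas phase and a barrier is counted from the separated molecules. Take the shifts one functional after another. From B3LYP-D3(BJ)/def2-SVP to PBE0-D3(BJ)/def2-TZVP//B3LYP-D3(BJ)/def2-SVP the barrier, counted from the separated molecules, moves by 0.6 kcal/mol: the two values count as about the same; both barriers are in electronic energy in the gas phase. Now the third functional. From B3LYP-D3(BJ)/def2-SVP to ωB97M-V/def2-TZVP//B3LYP-D3(BJ)/def2-SVP the barrier, counted from the separated molecules, rises by 5.2 kcal/mol; both barriers are in electronic energy in the gas phase.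

And the barriers themselves, in that same order? Keeping the structures of the saddle point and of the minima on both sides as B3LYP-D3(BJ)/def2-SVP gave them, the barrier in electronic energy above the separated molecules in the gas phase is 20.1 kcal/mol at B3LYP-D3(BJ)/def2-SVP, 20.7 kcal/mol at PBE0-D3(BJ)/def2-TZVP and 25.3 kcal/mol at ωB97M-V/def2-TZVP.

Now turn to the two ends of the path. For the step as drawn, the calculation finds a reaction energy that comes to -56.8 kcal/mol in electronic energy between the separate, relaxed molecules of the two sides at B3LYP-D3(BJ)/def2-SVP in the gas phase. The next single point brings a reaction energy that comes to -61.8 kcal/mol in electronic energy between the separate, relaxed molecules of the two sides at PBE0-D3(BJ)/def2-TZVP//B3LYP-D3(BJ)/def2-SVP in the gas phase. The third gives a reaction energy that comes to -59.6 kcal/mol in electronic energy between the separate, relaxed molecules of the two sides at ωB97M-V/def2-TZVP//B3LYP-D3(BJ)/def2-SVP in the gas phase.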